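The ring in which the bonds change has five atoms, three from one reactant and two from the other: `CC/[CH:9]=[N+:6](/C)[O-:8].COC(=O)C[C:4]#[CH:2]>>CC[C@@H:9]1[N:6](C)[O:8][C:4](CC(=O)OC)=[CH:2]1`. The three-atom partner is a nitrone, with C9, N6 and O8 joined in a row. C9 is double-bonded to N6 and bears one hydrogen and an ethyl group. N6 carries the positive formal charge and a methyl group, and O8, bonded to N6 alone, carries the negative formal charge. The two-atom partner is a terminal alkyne, whose triple bond joins C2 and C4. C2 bears a hydrogen. C4 bears a methylene group, which links it to the carbonyl carbon of a methyl ester. Two bonds form between the molecules: C9-C2 forms between the carbon end of the nitrone and the terminal alkyne carbon, and O8-C4 forms between the oxygen end of the nitrone and the substituted alkyne carbon. C9-N6 drops to a single bond, and C2-C4 drops to a double bond. The product is a neutral ring in which O8 is bonded to C4 and C9 is a stereocentre. We have computed 55 reactions of this reaction's class ourselves and counted them into a card (a summary in numbers, counted over reactions of one class); as drawn, each of them is a 1,3-dipolar cycloaddition of a nitrone to an alkyne; they all pair a nitrone with a terminal alkyne; the card takes, of each reaction, the path that bonds the substituted carbon of the alkyne to the oxygen end of the dipole. A barrier counts from the separated molecules; all energies are electronic, at ωB97M-V/def2-TZVP//B3LYP-D3(BJ)/def2-SVP in the gas phase. Eight of ten barriers of the card lie between 8.0 kcal/mol and 12.7 kcal/mol; the median is 10.6 kcal/mol. For a member left out, the estimate by the others' median lies 1.5 kcal/mol from its calculated barrier on the mean; it comes within two kcal/mol for 67% of the members. The estimate for this reaction is 10.5 kcal/mol: the median of the members beside it. For this reaction the calculation gives a barrier of 10.6 kcal/mol. This barrier lies inside the span in which eight of ten of the card's barriers lie. The estimate stands 0.1 kcal/mol too low, which is smaller than the 1.5 kcal/mol that the card errs by on the mean. At the saddle point, for C9-C2 the card's middle eight tenths run from 2.13 Å to 2.20 Å, the card's estimate is 2.16 Å, the calculated length 2.16 Å; for O8-C4 the card's middle eight tenths run from 2.07 Å to 2.24 Å, the card's estimate is 2.16 Å, the calculated length 2.16 Å.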